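The bonds that have to be made and broken in this step are read from the labels of the reaction `O=[c:8]1[o:6][n:2][c:4](-[c:1]2ccc(-c3c(F)c(F)c(F)c(F)c3F)cc2)[o:9]1>>O=[C:8]=[O:6].Fc1c(F)c(F)c(-c2cc[c:1]([N:2]=[C:4]=[O:9])cc2)c(F)c1F`. As drawn, from left to right, this step is a loss of carbon dioxide from a dioxazolone to an isocyanate (the Lossen type). One bond forms, C1-N2, and three break: C1-C4, N2-O6 and C8-O9. The reactant `O=[c:8]1[o:6][n:2][c:4](-[c:1]2ccc(-c3c(F)c(F)c(F)c(F)c3F)cc2)[o:9]1` holds a ring of five atoms, which runs C8, O6, N2, C4, O9 and closes through the bond from O9 back to C8. C8 is bound to both ring oxygens, O6 and O9, and carries a third oxygen outside the ring as a carbonyl group. N2 has the two ring neighbours O6 and C4 and bears no substituent. C4 stands between N2 and O9 and bears a benzene ring, attached through C1. C1 has no hydrogen, and its two neighbours in the benzene ring are unsubstituted carbons bearing hydrogen. At the position para to C1, the benzene ring carries a pentafluorophenyl group, with a fluorine atom on each of its five free ring positions.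

The new bond C1-N2 joins the benzene ring to the nitrogen atom, and C1-C4 breaks in the same step, so the aryl group changes its point of attachment from C4 to N2. The ring is cut at two places: N2-O6 breaks, and C8-O9 breaks. The atoms of the ring thereby divide between two products. O6 and C8 leave with the carbonyl oxygen as carbon dioxide `O=[C:8]=[O:6]`, and O6-C8 rises to a double bond. N2, C4 and O9 stay with the aryl group in the isocyanate `[O:9]=[C:4]=[N:2][c:1]1ccc(-c2c(F)c(F)c(F)c(F)c2F)cc1`, and C4-O9 rises to a double bond. In that product, N2 stands between C1 and C4, and O9 is the terminal atom of the chain. The pentafluorophenyl group has no bond among those that change, and it stands para to C1 in the isocyanate as it does in the reactant.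

How far a bond has come means the share that it has made of its change in Wiberg bond order between the path's two ends; energies are electronic, at B3LYP-D3(BJ)/def2-SVP, in the gas phase, counted from the minimum at the reactant end of the path. The step has a barrier of 42.4 kcal/mol and a reaction energy of -46.5 kcal/mol. The saddle point has C1-N2 at 2.15 Å (bond order 0.17), C1-C4 at 1.53 Å (bond order 0.85), N2-O6 at 1.93 Å (bond order 0.35) and C8-O9 at 2.13 Å (bond order 0.20). On the mean the four forming and breaking bonds have come 45% of their way at the saddle point; the 65 steps of its class computed alike show a median of 45%, eight of ten between 44% and 46%: this step lies at that median. Of these steps the half with a reaction energy of -46.0 kcal/mol or under has its saddle points at a median of 45%, the other half at 46%: within a point of each other: in this class the two halves do not part; this step is of the more downhill half. The 87 classes computed alike, cut in three by their median reaction energies: in the most downhill third (-107.9 kcal/mol to -31.5 kcal/mol) the classes' saddle points lie at a median of 27%, in the middle third at 39%, in the third at the uphill end (-9.5 kcal/mol to +39.7 kcal/mol) at 51%; this step's class, at -46.0 kcal/mol, is of the first third; for related steps textbooks know this direction, the more downhill the earlier the saddle point, as the Hammond postulate. In this step's class the bonds have come within one point of the class's median in eight of ten or more of the steps: so much to allow for on a next step of the class.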